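Notes on one substitution step, reaction as drawn: `O=S(c1[c:3]([Cl:4])c(C)n(CC(N2CCN(c3ccc(Cl)c(OC)c3)CC2)=O)n1)(C)=O.c1[n-:2]ccc1>>C(N1CCN(c2cc(c(Cl)cc2)OC)CC1)(=O)Cn1c([c:3](-[n:2]2cccc2)c(n1)S(C)(=O)=O)C.[Cl-:4]`.

The forecaster thought C3 would be the least electrophilic position of the pyrazole because the ring nitrogens would normally enrich that carbon. It reasoned that the neighbouring methylsulfonyl group would be the main activator and would take up the developing negative charge by induction. The forecaster judged that the delocalised, weakly basic pyrrolide would be a weak nucleophile. Contacts between the anion and the acidic hydrogens on the sulfonyl methyl and the methylene beside the carbonyl should stabilise the reactants, and moving the anion from there to C3 should cost energy. The forecaster inferred its barrier from these costs. It reasoned that a poorly activated ring would need a transition state fairly advanced in forming the new bond. The forecaster pictured C3-Cl4 as clearly stretched there, and it guessed a length for each of the two bonds.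

Back to what the drawing itself shows. The five-membered ring of the substrate holds two nitrogens. C3 bears the chlorine and sits between the carbon with the methylsulfonyl group and the carbon with the methyl group. The pyrrolide carries its negative charge on N2. As drawn, C3-N2 forms and C3-Cl4 breaks, and chloride leaves as the second product.

As drawn, the step is an attack of an anion on a halogen-bearing aromatic carbon.

For the energies, values are gas-phase free energy (1 atm, 298 K, low modes treated after Grimme), measured from the two partners' complex, unless noted. Behind the energies and coordinates stands OrbMol v2 (a neural network potential).

Comparing the two sides, the computation returns a reaction energy of -31.0 kcal/mol, from one end of the path to the other, with the products together as one complex. The saddle point carries a barrier of 33.8 kcal/mol, and the blind forecast of 20.0 kcal/mol for the barrier lies 13.8 kcal/mol under the calculated value. The path started from one initial conformer.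

Now the look of that saddle point. A note for the bonds and charges: GFN2-xTB yielded the Wiberg bond orders and the charges. On charge, the pyrrolide has given up charge at the saddle point, and the substrate has taken up charge at the saddle point.

Take the new bond: the calculation places C3-N2 at 1.41 Å at the end of the path. Against that stand a C3-N2 bond order of 0.44 in the transition state and C3-N2 at 1.88 Å at the transition state. The forecast of 1.85 Å for C3-N2 is 0.03 Å shorter than the calculated value.

On the breaking side, the optimised structures give C3-Cl4 measuring 1.71 Å at the start of the path. Opposite that sit a C3-Cl4 bond order of 0.83 in the transition state and C3-Cl4 at 1.84 Å in the transition state. The forecast of 2.15 Å for C3-Cl4 is 0.31 Å longer than the calculated value. The potential imitates ωB97M-V/def2-TZVPD. The energy of the saddle point was lowered by three tenths of a kcal/mol, to agree with DFT on related steps.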